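Bonds to make and break in `COC(OC)[C@H:9]1[O:1][O:7][O:6][CH2:5]1>>[O+:6]([O-:7])=[CH2:5].COC(OC)[CH:9]=[O:1]`: C5-C9 and O7-O1 break, while C5-O6 and O1-C9 each rise to a double bond. The step drawn here, read from left to right, is a cycloreversion of a primary ozonide to a carbonyl oxide and a carbonyl compound. The reactant `COC(OC)[C@@H:9]1[CH2:5][O:6][O:7][O:1]1` is a five-membered ring of two carbons and three oxygens in a row, with C9 joined to O1 and C5 joined to O6. C5 is a methylene end, carrying two hydrogens. C9 carries one hydrogen and a dimethoxymethyl group, a carbon with two methoxy groups and a hydrogen of its own, and C9 is the one stereocentre drawn. The three-atom fragment of C5, O6 and O7 is the carbonyl oxide `[CH2:5]=[O+:6][O-:7]`, with a formal plus charge on O6 and a formal minus charge on O7, which is now a terminal oxygen. C9 and O1 make up the aldehyde group of `COC([CH:9]=[O:1])OC`, where C9 is a stereocentre no longer. Barriers are heights above the reactant at its lowest located minimum; the structures are the gas-phase ones throughout, and a solvent model is laid on them in single-point calculations; the barriers told here are electronic energies, all at B3LYP-D3(BJ)/def2-SVP. This step's barrier is 17.1 kcal/mol in the gas phase and 15.6 kcal/mol in a conductor-like polarizable continuum model of toluene, a shift of -1.5 kcal/mol with the change of medium. Among the steps counted for the class, 32 in all, a median shift of -1.6 kcal/mol is found, and a span of -1.8 kcal/mol to -1.2 kcal/mol for eight of ten; this step, itself counted, lies within that span. For a further step that belongs to this class, take 1.6 kcal/mol off the value in the gas phase, and the result estimates that step's barrier in the conductor-like model of toluene; the margin on that is 0.4 kcal/mol (so far does the span reach from its median); the margin speaks of the shift alone and leaves open whether the continuum model is right. On the present step 17.1 kcal/mol less 1.6 kcal/mol comes out at 15.5 kcal/mol; the calculation in the conductor-like model of toluene gives 15.6 kcal/mol, and that leaves 0.1 kcal/mol, inside the margin; with nothing taken off the gap would be 1.5 kcal/mol.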